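`FC(F)(F)Oc1cc2[c:10]([C:5](=[O:6])[O-:8])[n:7][o:2][c:9]2cc1Cl`

Two bonds have to break and no new bond forms between separate atoms: C5-C10 and N7-O2, in `FC(F)(F)Oc1cc2[c:10]([C:5](=[O:6])[O-:8])[n:7][o:2][c:9]2cc1Cl>>[O:6]=[C:5]=[O:8].FC(F)(F)Oc1cc([C:10]#[N:7])[c:9]([O-:2])cc1Cl`.

The step drawn here, read from left to right, is a Kemp decarboxylation, in which a 1,2-benzisoxazole-3-carboxylate loses carbon dioxide in one step as the N-O bond breaks.

What do the structures show on each side? On the left, C5 is the carboxylate carbon, joined to O6 and O8, with the negative charge drawn on O8, and C5 hangs on C10. C10 is bonded to N7, N7 to O2, and O2 to C9. The ring that holds the nitrogen and the oxygen has five members, and it shares an edge with a six-membered carbon ring bearing a chlorine atom and a trifluoromethoxy group. On the right, C5 stands between O6 and O8 in carbon dioxide, C10 and N7 belong to a cyano group, and the negative charge is drawn on O2, attached to C9.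

That settles the drawing and leaves the energy open. How high does the saddle point stand above the carboxylate? By how much does that figure move with the method, and by how much with the medium? Where does the path end?

A barrier means nothing until its terms are fixed: read every energy as electronic energy at ωB97M-V/def2-TZVP on geometries from B3LYP-D3(BJ)/ma-def2-SVP (with p functions on hydrogen) in a conductor-like polarizable continuum model of acetonitrile unless the sentence names something else, and every barrier as measured from the reactant at its lowest located minimum; the geometries were optimised in that medium too. For the loss of carbon dioxide from the carboxylate, the calculation gives a barrier of 26.7 kcal/mol at ωB97M-V/def2-TZVP//B3LYP-D3(BJ)/ma-def2-SVP (with p functions on hydrogen) in a conductor-like polarizable continuum model of acetonitrile, in electronic energy, above the reactant at its lowest located minimum.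

Does that figure depend on the method? Across four functionals, on the geometries optimised at B3LYP-D3(BJ)/ma-def2-SVP (with p functions on hydrogen), the saddle point's and those of the minima on both sides, the barrier in electronic energy above the reactant at its lowest located minimum in a conductor-like polarizable continuum model of acetonitrile comes to 18.8 kcal/mol at B3LYP-D3(BJ)/ma-def2-SVP (with p functions on hydrogen), 23.2 kcal/mol at PBE0-D3(BJ)/def2-TZVP, 25.3 kcal/mol at ωB97X-D/def2-TZVP and 26.7 kcal/mol at ωB97M-V/def2-TZVP.

And the surroundings of the saddle point? Going from the gas phase to a conductor-like polarizable continuum model of dichloromethane at B3LYP-D3(BJ)/ma-def2-SVP (with p functions on hydrogen), both on the geometries optimised in a conductor-like polarizable continuum model of acetonitrile, in electronic energy, raises the barrier, counted from the reactant at its lowest located minimum, by 11.1 kcal/mol. Repeated for the medium of the geometries, going from the gas phase to a conductor-like polarizable continuum model of acetonitrile at B3LYP-D3(BJ)/ma-def2-SVP (with p functions on hydrogen), both on the geometries optimised in a conductor-like polarizable continuum model of acetonitrile, in electronic energy, raises the barrier, counted from the reactant at its lowest located minimum, by 12.4 kcal/mol. One further medium completes the series: going from the gas phase to a conductor-like polarizable continuum model of water at B3LYP-D3(BJ)/ma-def2-SVP (with p functions on hydrogen), both on the geometries optimised in a conductor-like polarizable continuum model of acetonitrile, in electronic energy, raises the barrier, counted from the reactant at its lowest located minimum, by 12.7 kcal/mol.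

Where does the step lead, then, with carbon dioxide and the cyano phenolate on the right? The path closes with a -27.0 kcal/mol reaction energy at B3LYP-D3(BJ)/ma-def2-SVP (with p functions on hydrogen) in a conductor-like polarizable continuum model of acetonitrile, in electronic energy, between the minima at the two ends of the path. The calculation also arrives at a -27.8 kcal/mol reaction energy at ωB97M-V/def2-TZVP//B3LYP-D3(BJ)/ma-def2-SVP (with p functions on hydrogen) in a conductor-like polarizable continuum model of acetonitrile, in electronic energy, between the minima at the two ends of the path.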